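The path starts at its reactant end, with every bond still as drawn on the left of `CO[C:9]1=[N:6][C@H:3](c2cccc(Cl)c2)[CH2:4]1>>CO[C:9](/[N:6]=[CH:3]/c1cccc(Cl)c1)=[CH2:4]`. As drawn, from left to right, this step is a four-electron ring opening of a 1-azetine.

The reactant, `CO[C:9]1=[N:6][C@H:3](c2cccc(Cl)c2)[CH2:4]1`, is a four-membered ring of three carbons and one nitrogen, and it holds one double bond. Walk round the ring from the carbon that bears the methoxy group. That carbon is C9, doubly bonded to N6; N6 is singly bonded to C3; C3 is singly bonded to C4; and C4 is joined back to C9. C3 holds one hydrogen and a phenyl ring with a chlorine at a meta position, and it is a stereocentre, drawn with a defined configuration. C4 is a plain methylene, with two hydrogens and nothing else. N6 carries no substituent, just its two ring neighbours. The methoxy group is the one group on C9 outside the ring.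

Now the change. C4-C3 breaks, and this is the one link between atoms lost in the step. No new link forms, and the ring opens into a chain running C4, C9, N6, C3. The other three bonds change order along that chain. C9-N6 drops to a single bond. C4-C9 rises to a double bond. N6-C3 rises to a double bond.

The product, `[CH2:4]=[C:9](/[N:6]=[CH:3]/c1cccc(Cl)c1)OC`, is an isomer of the reactant, with the same chlorine, the same methoxy group and the same phenyl ring. The methoxy group stays on C9, which now ends in the methylene C4. The aryl group stays on C3, which keeps its one hydrogen and is no longer a stereocentre. C9-N6 stands between the two double bonds of the chain, and the double bond at N6 and C3 is drawn trans, with C9 and the aryl group across it. So the breaking bond has the aryl-bearing carbon at one end and the methylene at the other, and the methoxy group stands on C9, the atom next to C4 and next to N6.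

Energies are electronic, at B3LYP-D3(BJ)/def2-SVP in the gas phase, counted from the minimum at the reactant end of the path; how far a bond has come means the share made of its change in Wiberg bond order between the path's two ends. 29.0 kcal/mol up to the saddle point, -1.3 kcal/mol from end to end of the path. The saddle point in numbers: C4-C3 2.16 Å (bond order 0.53). There the breaking bond has come 49% of its way; in its class, 284 steps computed alike, the median is 46% and eight of ten lie between 44% and 50%: this step lies at the upper edge of that span, within a point of its end. Up to a reaction energy of -6.2 kcal/mol, their median, these steps make up the more downhill half, with saddle points at a median of 45%; the other half at 47%: in this class the bonds have come less far at the saddle points of the more downhill steps; this step is of the less downhill half. Beside two other classes computed alike, from the most downhill on, each with its median reaction energy and the median of how far the bonds have come at its saddle points: a diimide reduction of an alkene, 222 steps: -71.4 kcal/mol, 21%; a transfer of two hydrogens from formic acid to an imine, drawn as one step, 37 steps: -17.3 kcal/mol, 50%; this step's class, 284 steps: -6.2 kcal/mol, 46%. Within 4 points of the median of this step's class: there lie eight of ten or more of its steps, and so much a next step of the class has to allow for; less far the more downhill that next step is. With the geometries unchanged, a better level, ωB97M-V/def2-TZVP, gives this step a barrier of 34.2 kcal/mol and a reaction energy of +5.3 kcal/mol. In electronic energy the path therefore ends above its start, not below. A path's ends need not be the lowest conformers: between the lowest located minima of the two sides, ωB97M-V/def2-TZVP gives an electronic reaction energy of +1.6 kcal/mol. At ωB97M-V/def2-TZVP the median reaction energy for this step's class would be about -1 kcal/mol in place of -6.2 kcal/mol.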